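What happens when a ring carbon gives up both its hydrogens as one molecule, and how far, and which way, does the barrier of such a step move between two kinds of calculation?

Look at what sits on and next to the reacting atoms in the step as drawn, `C/N=C1\OC[O:4][CH2:7]1>>C/N=C1\OC[O+:4]=[C-:7]1.[H][H]`. By its class are meant the steps of two public data sets, computed anew, that share its pattern of bonds formed, broken and changed in order between the same elements.

The reactant, `C/N=C1/[CH2:7][O:4]CO1`, is a five-membered ring of three carbons and two oxygens. C7 is a ring methylene carbon: it carries H7a and H7b, and its two ring neighbours are O4 and the ring carbon that bears an exocyclic double bond to nitrogen. That nitrogen carries a methyl group. O4 is joined on its other side to the second methylene of the ring, and this methylene leads to the other ring oxygen, which closes the ring at the carbon bearing the nitrogen. Both reacting hydrogens stand on C7, so one carbon supplies the whole of the departing molecule. The C7-H7a bond breaks and the C7-H7b bond breaks. In the same step the H7a-H7b bond forms, and C7-O4 rises to a double bond. The methyl group, the carbon-nitrogen double bond, the other ring oxygen and the second methylene stay as drawn. The product `C/N=C1/[C-:7]=[O+:4]CO1` keeps the five-membered ring, and H7a and H7b leave as `[H][H]`. New in the ring is the double bond between O4 and C7, with a formal positive charge on O4, while C7 now bears a formal negative charge and is bonded to O4 and its carbon neighbour alone.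

Geometries from B3LYP-D3(BJ)/def2-SVP; on them electronic energies in the gas phase, barriers from the minimum at the reactant end of the path. The barrier of this step: 87.4 kcal/mol at B3LYP/def2-SVP; 86.7 kcal/mol at B3LYP-D3(BJ)/def2-SVP; the move, -0.7 kcal/mol. Its class, 75 steps computed alike, has a median of -0.7 kcal/mol for that change, with eight of ten from -0.9 kcal/mol to -0.5 kcal/mol: this step lies inside that span. A next step of this class computed alike: its barrier at B3LYP/def2-SVP plus the class's median, give or take 0.2 kcal/mol, is what to expect at B3LYP-D3(BJ)/def2-SVP: it held in eight of ten or more of these steps. For this step the sum is 86.7 kcal/mol and the barrier at B3LYP-D3(BJ)/def2-SVP 86.7 kcal/mol: 0.0 kcal/mol apart, within the allowance; without the median added the miss is 0.7 kcal/mol; this step is itself among the 75 steps counted.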